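The task is to follow the step `CC(=O)[N-:5]/[N+:8](C)=[N:4]/C.COC(=O)C[C:3]#[CH:9]>>COC(=O)C[C:3]1=[CH:9][N:4](C)[N:8](C)[N:5]1C(C)=O` along its path from the reactant end to the product end, and to state where the transition state lies, how high the barrier stands and how far the bond changes have come there.

At the reactant end stand two molecules, `C/[N:4]=[N+:8](\C)[N-:5]C(C)=O` and `[CH:9]#[C:3]CC(=O)OC`. In the azimine, three nitrogen atoms form a chain, N5, N8 and N4. N5 carries the acetyl group and a formal negative charge. N8 carries a methyl group and a formal positive charge. N4 carries another methyl group and is joined to N8 by a double bond. In the alkyne, C3 and C9 are joined by a triple bond. C9 is the terminal carbon and carries a hydrogen, and C3 carries the methylene group that leads to the methyl ester.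

N4 and N5 are the two ends of the nitrogen chain, and C9 and C3 are the two carbons of the triple bond. Two bonds form, N4-C9 and N5-C3, and they close a ring. The product `COC(=O)C[C:3]1=[CH:9][N:4](C)[N:8](C)[N:5]1C(C)=O` has a five-membered ring of three nitrogen atoms and two carbon atoms, and it carries no formal charges. In that ring, N4-N8 is drawn as a single bond and C9-C3 as a double bond. The acetyl group stays on N5, and the ester side chain stays on C3.

The step drawn here, read from left to right, is a 1,3-dipolar cycloaddition of an azimine to an alkyne.

For the energies, unless something else is named, an energy here is an electronic energy at B3LYP-D3(BJ)/def2-SVP in the gas phase, and a barrier is counted from the complex of the two partners. For the bonds, bond orders are Wiberg bond orders in the IAO basis and charges are IAO charges.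

Where on the path does the transition state lie? The transition state lies at 41% of the stretch of the path in which the bonds change. The bonds to look at there are N4-C9 and N5-C3, which join the ends of the nitrogen chain to the alkyne carbons. 41% into the stretch of the path in which the bonds change, the electronic energy at B3LYP-D3(BJ)/def2-SVP in the gas phase stands at 22.0 kcal/mol above the complex of the two partners; N4-C9 is 1.99 Å long (bond order 0.42), N5-C3 is 2.27 Å long (0.27).

How high is the barrier of the step? The calculation gives a barrier of 22.0 kcal/mol in electronic energy above the complex of the two partners at B3LYP-D3(BJ)/def2-SVP in the gas phase. Beside it stands a barrier of 25.6 kcal/mol in electronic energy above the complex of the two partners at ωB97M-V/def2-TZVP//B3LYP-D3(BJ)/def2-SVP in the gas phase.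

How far have the bond changes come at the transition state? Judged by how far the bond changes have come at the transition state, 32% on average (under 40% early, over 60% late), the transition state is early; the per cent of the stretch says where it lies on the way, which is another measure. Along the path the bonds change in one stage.

The same four atoms, N4, C9, N5 and C3, come up again near the close of the stretch. 97% into the stretch of the path in which the bonds change, the electronic energy at B3LYP-D3(BJ)/def2-SVP in the gas phase stands at 26.2 kcal/mol below the complex of the two partners; N4-C9 is 1.41 Å long (bond order 1.11), N5-C3 is 1.63 Å long (0.90). The point at 97% of that stretch is not the path's end: its energy stands 15.7 kcal/mol above the minimum at the product end of the path. The step has a -41.9 kcal/mol reaction energy in electronic energy between the minima at the two ends of the path at B3LYP-D3(BJ)/def2-SVP in the gas phase.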